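Which bonds have to be made and broken in `[H]/N=C(\C)[CH2:7][C:5](=O)[C-:4]=[NH2+:2]>>[H]/N=C(\C)[CH2:7][C:4](=[C:5]=O)[NH2:2]`, and how high is the barrier of this step?

The steps of one class all share one pattern of changing bonds between the same elements; in this step a carbon-carbon bond forms, a carbon-carbon bond breaks, a carbon-carbon single bond becomes a double bond and a carbon-nitrogen double bond becomes a single bond; the members are steps that start from one molecule, taken from a public data set and computed anew. The class takes in which changing bonds share an atom and leaves out all else in a structure; in size the members go up to 9 non-hydrogen atoms.

C7-C4 has to be made and C7-C5 has to be broken, and C7 is the atom they share. The reactant is one open-chain molecule. At one end stands an imine group: a carbon that bears a methyl group and is doubly bonded to a nitrogen carrying one hydrogen. That imine carbon is attached to C7, a methylene carbon with two hydrogens. C7 is bonded to C5, a carbonyl carbon, whose other single bond goes to C4. C4 carries no hydrogen and a formal negative charge, and it is doubly bonded to N2, which bears two hydrogens and a formal positive charge. In the step, C4-N2 drops to a single bond and C4-C5 rises to a double bond. At the saddle point C7, C4 and C5 form a three-membered ring, and N2 lies outside it. The product carries no formal charges: C4 bears C7, the amino group of N2 and a double bond to C5, and C5 bears double bonds to C4 and to the oxygen.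

In this class one molecule passes through the saddle point; level, geometries and harmonic frequencies: B3LYP-D3(BJ)/def2-SVP, gas phase; both barriers count from the minimum at the reactant end of the path. Vibrations keep half a quantum each even at absolute zero: the zero-point energy; its change on the way to the saddle point goes into the barrier. With zero-point energy the barrier of this step reads 18.8 kcal/mol, in electronic energy 20.1 kcal/mol: they differ by the correction, -1.3 kcal/mol. Counted over 114 of the class's steps, the correction has a median of -1.7 kcal/mol; the middle four fifths reach from -2.2 kcal/mol to -1.3 kcal/mol; the step told here lies at the upper end of that range. With only the electronic barrier of a further step in hand: take off 1.7 kcal/mol, keep 0.5 kcal/mol as margin; at least four of five counted steps lay inside. 20.1 kcal/mol less 1.7 kcal/mol leaves 18.4 kcal/mol; computed: 18.8 kcal/mol; the gap, 0.4 kcal/mol, lies inside the margin.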